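Here are two reactions as drawn, each to be read atom by atom before anything is believed about it: `OCC#C[C@@H]1[NH:8][CH2:10]1>>OCC#C[C@@H]1[NH2+:8][CH-:10]1` and `C/[CH:7]=[C:2](N)/[CH:9]=[C:3](/C)N>>C[CH:7]1[CH:9]2[C:2]1(N)[C:3]2(C)N`. Which has the higher barrier, the shift of a hydrogen from carbon to nitrogen in the aziridine or the closure of the diaminodiene to a bicycle, and is the gap between them the same in electronic energy and in free energy?

Take the first reaction and check what is there. The reactant `OCC#C[C@@H]1[NH:8][CH2:10]1` holds a ring of three atoms, two carbons and one nitrogen. It is an aziridine. One ring carbon is a stereocentre and carries an alkyne, and the far end of the alkyne bears a hydroxymethyl group. The other ring carbon is C10, a methylene group, and H10 is one of its two hydrogens. N8 is the ring nitrogen and has one hydrogen of its own. I count the bonds to hydrogen off the drawing: one on oxygen, two on the carbon beside it, one on the stereocentre, one on N8, two on C10. The count is seven. Two bonds change. C10-H10 breaks and N8-H10 forms. The hydrogen passes between two neighbours in the ring, from the carbon to the nitrogen bonded to it. The product `OCC#C[C@@H]1[NH2+:8][CH-:10]1` keeps the ring, the alkyne and the hydroxyl group where they were. What is new is a pair of formal charges. N8 carries two hydrogens and a positive charge, and C10 keeps one hydrogen and carries a negative charge. Nothing leaves the molecule, and the ring stays a ring.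

The second reaction begins from `C/[CH:7]=[C:2](N)/[CH:9]=[C:3](/C)N`, an open chain in which two carbon-carbon double bonds are joined by a single bond, a conjugated diene. C7 is an outer carbon with one hydrogen and a methyl group. C2 is its double-bond partner and bears an amino group. C9 is bonded to C2 and has one hydrogen. C3 ends the diene and bears a methyl group and an amino group. Again I count the bonds to hydrogen: three on each methyl group, two on each amino group, one each on C7 and C9. The count is twelve. Four bonds change here. C2-C3 forms and C9-C7 forms. C2-C7 drops to a single bond, and C3-C9 drops to a single bond. At the transition state the reacting atoms C2, C3, C9 and C7 form a ring of four. The product `C[CH:7]1[CH:9]2[C:2]1(N)[C:3]2(C)N` has single bonds throughout. It holds two rings of three carbons that share one edge, a bicyclobutane skeleton, and both amino groups and both methyl groups sit on the carbons that bore them at the start.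

Now the two drawings side by side. Each has one molecule on the left and one on the right, each contains nitrogen, and each shows a three-membered ring somewhere. The aziridine keeps its skeleton, hands one hydrogen across one ring bond and ends with two formal charges. The diene leaves every hydrogen on its atom, rebuilds its carbon skeleton and ends free of formal charges. The two differ in much else: an alkyne and a hydroxyl group on one side, two amino groups and two methyl groups on the other. Read off the changing bonds, in the first reaction a hydrogen is among the atoms whose bonds form or break, in the second reaction none is; both start from one molecule and end as one.

Each barrier is counted from the minimum at the reactant end of the path; all stand at ωB97M-V/def2-TZVP on geometries from B3LYP-D3(BJ)/def2-SVP in the gas phase. Zero-point and thermal terms come from a frequency calculation at B3LYP-D3(BJ)/def2-SVP, at 298.15 K. The barrier of the first reaction, kind by kind, in kcal/mol: 76.4 (electronic energy), 72.9 (with zero-point energy), 73.0 (enthalpy), 72.9 (free energy, harmonic, 1 atm), 72.9 (free energy, low modes after Grimme, 1 M). From electronic energy to free energy, the second reaction's barrier in kcal/mol reads 77.6 (electronic energy), 75.0 (zero-point energy added), 74.9 (enthalpy), 75.4 (free energy, harmonic, 1 atm), 75.3 (free energy, low modes after Grimme, 1 M). A move of the standard state from 1 atm to 1 M changes neither free-energy barrier: one species goes in and one saddle point comes out in each reaction. What is left of the last step once the standard state is set aside, 0.0 in the first reaction and -0.1 kcal/mol in the second, is the low modes' treatment after Grimme.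

For the hydrogen shift and the ring closure side by side, adding zero-point energy moves the first reaction's barrier by -3.5 and the second reaction's by -2.6 kcal/mol: the first reaction's step is the lower by 0.9 kcal/mol. The tally of bonds to hydrogen taken from the drawings has a computed counterpart: above 2,500 cm-1 the first reaction has seven modes in the reactant and six at the saddle point, the second twelve and twelve; in both the first count equals the number of bonds to hydrogen atoms. C10-H10 is the bond to hydrogen that breaks in the aziridine. In the computed split, of the two zero-point steps the modes above 2,500 cm-1 give -4.9 in the first reaction and +0.1 kcal/mol in the second, 5.0 kcal/mol apart, the lower in the first reaction; all other modes together give +1.4 in the first and -2.7 kcal/mol in the second. Here, as in 79 of 100 pairs of this kind, the reaction with a hydrogen among the atoms whose bonds form or break has the lower zero-point step. The modes above 2,500 cm-1 are the stretches of the bonds to hydrogen; in the first reaction the hydrogen whose bond breaks has no such stretch at the saddle point, and that stretch's zero-point energy comes off the barrier. Next, the aziridine among its own kin: the first reaction's zero-point step, -3.5 kcal/mol, lies between the first and the last tenth of the 624 reactions from one molecule, where a hydrogen goes from carbon to nitrogen: median -3.9, first and last tenth -4.9 and -3.1 kcal/mol. Turning to the diene and its ring of four, among the 2,894 reactions from one molecule with no hydrogen among the atoms whose bonds form or break, whose changing bonds close a ring of four, the zero-point step has a median of -1.9 and its first and last tenth at -3.3 and -0.8 kcal/mol: the second reaction's, -2.6 kcal/mol, lies between these two tenths. Back to the question asked at the outset about hydrogen shift and ring closure: the second reaction's barrier is the higher in both: by 1.2 kcal/mol in electronic energy and by 2.4 kcal/mol in free energy (low modes after Grimme, 1 M), a gap wider by 1.2 kcal/mol.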